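How high is the barrier of this carbon shift, and what can I carry over to a next step of its kind?

Start with what sits at the reacting atoms in `C/[C:1](=C/N)[CH:5](O)[C-:6]=[NH2+:8]>>C[C:1](=C/N)/[C:6]([NH2:8])=[CH:5]/O`: a methyl group on C1, a hydroxyl group on C5, and two hydrogens on N8.

The steps of one class all share one pattern of changing bonds between the same elements; in this step a carbon-carbon bond forms, a carbon-carbon bond breaks, a carbon-carbon single bond becomes a double bond and a carbon-nitrogen double bond becomes a single bond; the members are steps that start from one molecule, taken from a public data set and computed anew.

The sorting looks at the changing bonds and at which of them share an atom, at nothing beyond in the molecule; the members hold up to 10 non-hydrogen atoms.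

The reactant is one open-chain molecule. C1 has a single bond to C5 and a double bond to a carbon that carries an amino group. C5 links C1 to C6 and also bears one hydrogen. C6 bears a formal negative charge and has a double bond to N8, which bears a formal positive charge. The C1-C5 bond breaks and the C6-C1 bond forms, which passes C1, with its alkene, from C5 to C6. C6-C5 rises to a double bond, and C6-N8 drops to a single bond. At the saddle point, C1, C5 and C6 make up a three-membered ring, and N8 lies outside it. The product is an uncharged diene, and what is new in it is an amino group on C6 and an enol carbon at C5.

Both barriers are electronic energies in the gas phase, counted from the minimum at the reactant end of the path, on geometries from B3LYP-D3(BJ)/def2-SVP.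

Between M06-2X/def2-TZVP and ωB97M-V/def2-TZVP this step's barrier moves by +2.0 kcal/mol: from 22.6 kcal/mol to 24.6 kcal/mol.

Over 137 steps of the class, computed alike, that change has a median of +2.1 kcal/mol; its middle eight tenths run from +1.2 kcal/mol to +2.8 kcal/mol: this step lies inside that span.

What carries over to a next step computed alike is the barrier at M06-2X/def2-TZVP plus the class's median, with an allowance of 0.9 kcal/mol, as an estimate of the barrier at ωB97M-V/def2-TZVP: of the steps counted, eight of ten or more bear that out.

If nothing is added, this step's barrier at M06-2X/def2-TZVP is 2.0 kcal/mol off the one at ωB97M-V/def2-TZVP; the sum with the median, 24.7 kcal/mol, is 0.1 kcal/mol off, within the allowance.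

This step is itself among the 137 steps counted.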